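In `O=[S@@:8](c1ccccc1)[O:7][CH2:9][CH:3]=[CH2:1]>>O=[S@:8](c1ccccc1)([CH2:1][CH:3]=[CH2:9])=[O:7]`, the bond C1-S8 has to be made and the bond C9-O7 has to be broken. The step drawn here, read from left to right, is a [2,3] rearrangement of an allyl sulfinate to an allyl sulfone. The reactant is the allyl sulfinate: S8 carries a phenyl ring, one doubly bonded oxygen and O7, and its configuration is drawn as defined. O7 is singly bonded to S8 and to C9, a methylene carbon. C9 is joined to C3, a carbon bearing one hydrogen, and C3 is doubly bonded to C1, the terminal methylene end of the allyl group. The product is the allyl sulfone, in which S8 is bound to the phenyl ring, the original doubly bonded oxygen, O7 and C1. The allyl group is attached to sulfur at the end opposite the one that held O7. C3-C9 rises to a double bond, C1-C3 drops to a single bond, and O7-S8 rises to a double bond. At the saddle point, S8, O7, C9, C3 and C1 form a ring of five atoms. Barriers are told in electronic energy, at B3LYP-D3(BJ)/def2-SVP; nothing was optimised in a solvent model: the gas-phase geometries are kept, and the energy in such a model is computed on them as they are; barriers are heights above the reactant at its lowest located minimum. In the gas phase this step's barrier is 33.5 kcal/mol; in a conductor-like polarizable continuum model of toluene it is 32.4 kcal/mol: the change of medium shifts the barrier by -1.1 kcal/mol. Across the 96 steps counted in this class, this change of medium moves the barrier by -1.7 kcal/mol in the median; -2.4 kcal/mol to -1.4 kcal/mol covers eight of ten steps; this step belongs to those counted and lies above that span. Should a further step of the class come up, the barrier in the gas phase less 1.7 kcal/mol serves as the estimate of the one in the conductor-like model of toluene, in most cases within 0.7 kcal/mol, the farthest that the span runs from its median; the margin tells how well the one medium's barrier can stand in for the other's, nothing on the continuum model's accuracy. Worked through for this step, 33.5 kcal/mol less 1.7 kcal/mol equals 31.8 kcal/mol; the calculation in the conductor-like model of toluene gives 32.4 kcal/mol, so that 0.6 kcal/mol lies between the two, inside the margin; the barrier in the gas phase, left as it is, lies 1.1 kcal/mol from the value computed in the conductor-like model of toluene; a step past the span's end nearer the median may still be inside the margin, which goes by the longer side.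

How often such an estimate holds was counted on some computed cases of the class; for further cases it may hold less often.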